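Do the two new ring bonds close in step here, and what does the closure cost? The step as drawn: `Cl[C:3]#[N+:7][O-:6].FC(F)(F)Oc1ccc([C:9]#[N:8])cc1>>FC(F)(F)Oc1ccc(-[c:9]2[o:6][n:7][c:3](Cl)[n:8]2)cc1`. The step drawn here, read from left to right, is a 1,3-dipolar cycloaddition of a nitrile oxide to a nitrile. Partner A is `[O-:6][N+:7]#[C:3]Cl`, which bears C3, O6 and N7, and partner B is `[N:8]#[C:9]c1ccc(OC(F)(F)F)cc1`, which bears N8 and C9.

Reading the drawing: C3 carries the chlorine and is triply bonded to N7, which is formally positive and carries the negative O6. In the other molecule, C9 is triply bonded to N8 and sits on a benzene ring, with the trifluoromethoxy group para to it. Two bonds form, C3-N8 and O6-C9, and the product is a five-membered ring of O6, N7, C3, N8 and C9. The chlorine stays on C3, and the benzene ring stays on C9. Open points: how long are the new bonds at the saddle point, how far has each come, who gives electrons, and who pays for the bending?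

The reacting atoms form a ring of five at the transition state, which has a single imaginary frequency of 369i cm-1 and C3-N8 at 2.05 Å and O6-C9 at 2.35 Å at the transition state. The path ends with a C3-N8 distance of 1.36 Å at the product end of the path and an O6-C9 distance of 1.34 Å.

How far has each bond come? Note for later: bond orders are Wiberg bond orders in the IAO basis and charges are IAO charges, at B3LYP-D3(BJ)/def2-SVP. C3-N8 has made 23% of its change in bond order at the transition state, and O6-C9 has made 15% of its change in bond order. Along the path O6-C9 lags behind C3-N8. The calculation has a synchronicity of 0.80 at the transition state, and the path runs in one stage. This is an early transition state: on average the two forming bonds stand at 19% of their change in bond order at the transition state.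

Which partner gives electrons? Partner B has given up 0.03 e of charge at the transition state. On the frontier orbitals, the gap from the HOMO of partner A to the LUMO of partner B at B3LYP-D3(BJ)/def2-SVP, 5.4 eV, is smaller than the gap from the HOMO of partner B to the LUMO of partner A at B3LYP-D3(BJ)/def2-SVP, 6.9 eV.

Now the energies: energies are given in enthalpy at ωB97M-V/def2-TZVP//B3LYP-D3(BJ)/def2-SVP in the gas phase, unless something else is named, and a barrier is counted from the complex of the two partners. What does bending each partner cost? The electronic distortion energy of partner B at B3LYP-D3(BJ)/def2-SVP in the gas phase, 3.5 kcal/mol, is smaller than that of partner A, 16.4 kcal/mol. Against that bending cost stands an electronic interaction energy of -13.3 kcal/mol between the two distorted partners at the transition state at B3LYP-D3(BJ)/def2-SVP in the gas phase.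

How high is the climb? The step has a barrier of 15.0 kcal/mol in enthalpy above the complex of the two partners at ωB97M-V/def2-TZVP//B3LYP-D3(BJ)/def2-SVP in the gas phase. And where does it end? The path closes with a -63.2 kcal/mol reaction energy in enthalpy between the minima at the two ends of the path at ωB97M-V/def2-TZVP//B3LYP-D3(BJ)/def2-SVP in the gas phase.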